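`COC[C@@H:1]1[CH:8]=[CH:3][CH2:6][O:2][S@:4]1=O`

How does this six-membered ring lose sulfur dioxide, and what has to happen to its bonds on the way?

Let us go slowly and start from the drawing, with what sits on each atom that takes part. C1 carries a methoxymethyl group and is bonded to S4 and C8. S4 carries an oxygen by a double bond and is bonded to the ring oxygen O2. C6 is a methylene group between O2 and C3, and C3 and C8 share the one carbon-carbon double bond of the ring. The ring has six atoms: C1, C8, C3, C6, O2 and S4. C1 and S4 are both drawn as stereocentres.

Now the whole reaction, with those labels in place: `COC[C@@H:1]1[CH:8]=[CH:3][CH2:6][O:2][S@:4]1=O>>COC/[CH:1]=[CH:8]\[CH:3]=[CH2:6].O=[S:4]=[O:2]`. The step drawn here, read from left to right, is a retro-hetero-Diels-Alder loss of sulfur dioxide from a sultine to a diene.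

Compare the two sides, and the bonds that must change can be read off. C1-S4 breaks and C6-O2 breaks, which opens the ring at two places. C1-C8 rises to a double bond, C3-C6 rises to a double bond, and C8-C3 drops to a single bond. O2-S4 rises to a double bond, and S4 leaves with its two oxygens as sulfur dioxide. The methoxymethyl group stays on C1, at one end of the diene made of C1, C8, C3 and C6. At the transition state the reacting atoms form a ring of six atoms, endo in shape.

That is what the drawing gives us. The rest needs numbers, and two conventions go with them. For all that comes now, energies are given in electronic energy at B3LYP-D3(BJ)/def2-SVP in the gas phase, unless something else is named, and a barrier is counted from the minimum at the reactant end of the path. The bond orders are of Wiberg's kind, in the IAO basis and the charges are IAO charges.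

The bonds to watch are C1-S4 and C6-O2. 27% into the stretch of the path in which the bonds change, the electronic energy at B3LYP-D3(BJ)/def2-SVP in the gas phase stands at 17.8 kcal/mol above the minimum at the reactant end of the path; C1-S4 is 2.19 Å long (bond order 0.58), C6-O2 is 1.65 Å long (0.76).

Where does the transition state lie? The transition state comes at 46% of the stretch of the path in which the bonds change.

What are C1-S4 and C6-O2 like there? 46% into the stretch of the path in which the bonds change, the electronic energy at B3LYP-D3(BJ)/def2-SVP in the gas phase stands at 25.5 kcal/mol above the minimum at the reactant end of the path; C1-S4 is 2.32 Å long (bond order 0.37), C6-O2 is 1.95 Å long (0.42).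

How high is that climb? The climb comes out as a 25.5 kcal/mol barrier in electronic energy above the minimum at the reactant end of the path at B3LYP-D3(BJ)/def2-SVP in the gas phase. Right beside it stands a 30.6 kcal/mol barrier in electronic energy above the minimum at the reactant end of the path at ωB97M-V/def2-TZVP//B3LYP-D3(BJ)/def2-SVP in the gas phase.

How far have the two breaking bonds come by that point? The two breaking bonds have made 56% of their change in bond order at the transition state, on average: by that measure (under 40% early, over 60% late) it is central; where it lies on the way, in per cent of the stretch, is another measure. Along the path the bonds change in one stage.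

Then C1-S4 and C6-O2 once more: 97% into the stretch of the path in which the bonds change, the electronic energy at B3LYP-D3(BJ)/def2-SVP in the gas phase stands at 14.0 kcal/mol above the minimum at the reactant end of the path; C1-S4 is 2.76 Å long (bond order 0.07), C6-O2 is 2.66 Å long (0.04). The point at 97% of that stretch is not the path's end: its energy stands 5.0 kcal/mol above the minimum at the product end of the path. The calculation gives a 9.0 kcal/mol reaction energy in electronic energy between the minima at the two ends of the path at B3LYP-D3(BJ)/def2-SVP in the gas phase.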